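`C[C:9]1(C)[O:5][CH:8]=[C:3]1CC#N>>C[C:9](C)=[C:3](CC#N)[CH:8]=[O:5]`

`CCC(=O)[C:3]1=[CH:8][O:5][C:9]1(C)C>>CCC(=O)[C:3]([CH:8]=[O:5])=[C:9](C)C`

The two reactions shown share their class: either one, taken from left to right as drawn, is a four-electron ring opening of a 2H-oxete.

Both reactions share one core: a four-membered ring of one oxygen and three carbons, in which one ring carbon bears two methyl groups. On the left-hand side of the cyanomethyl member and of the propanoyl member alike, O5 is bonded to C8 and C9, C9 is bonded to C3, and C3 is doubly bonded to C8. Each right-hand side is an open chain with no ring: C8 is now an aldehyde carbon, and C3 and C9 form a carbon-carbon double bond, with the two methyl groups at the C9 end. O5-C9 breaks. O5-C8 rises to a double bond, C3-C9 rises to a double bond, and C8-C3 drops to a single bond. The one group that is changed stands on C3 on both sides of each reaction, directly on an atom whose bonds change, and next to C8 and C9. In the cyanomethyl member, C3 bears a methylene carbon that carries the cyano group. In the propanoyl member, C3 bears the carbonyl carbon of the propanoyl group.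

Structures are not part of the comparison: reactants and products are those optimised at B3LYP-D3(BJ)/def2-SVP for both levels; two reaction energies within 1.0 kcal/mol of each other are too close to call; otherwise the more negative one is named as the lower; one definition serves both members: right-hand side less left-hand side, taken between the reactant and the product, each at its lowest located minimum; what is compared throughout is the electronic reaction energy in the gas phase.

At M06-2X/def2-TZVP, -21.7 kcal/mol is computed as the reaction energy of the cyanomethyl member, -13.4 kcal/mol as that of the propanoyl member; the difference comes to 8.3 kcal/mol, and the lower value belongs to the cyanomethyl member.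

For the reaction energy at ωB97M-V/def2-TZVP the calculation returns -21.2 kcal/mol for the cyanomethyl member and -12.9 kcal/mol for the propanoyl member: the cyanomethyl member is lower in reaction energy by 8.3 kcal/mol.

Run the propanoyl member's reaction forwards and the cyanomethyl member's backwards, on paper: the energy of that exchange is the propanoyl member's reaction energy less the cyanomethyl member's.

Putting ωB97M-V/def2-TZVP in place of M06-2X/def2-TZVP shifts the cyanomethyl member's reaction energy by +0.5 kcal/mol and the propanoyl member's by +0.5 kcal/mol: the difference stays at +8.3 kcal/mol, the same to the tenth.

For 368 pairs from 264 reactions of the class, signs aside, the median is 0.3 kcal/mol for a reaction energy's shift and 0.4 kcal/mol for a difference's change, and 0.8 kcal/mol bounds the change in eight pairs out of ten; a lower member is named at M06-2X/def2-TZVP in 296 pairs; at ωB97M-V/def2-TZVP that member stays lower in 280, gives way in none, and the call is too close in 16; this pair was itself counted.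

Given a further pair from this class, the difference at M06-2X/def2-TZVP is kept as the estimate at ωB97M-V/def2-TZVP, with 0.8 kcal/mol either way covering eight cases out of ten; in 280 of the 296 ranked pairs the lower member stays the same; in this class one reaction energy alone shifts no more than a difference changes: 0.3 kcal/mol against 0.4 kcal/mol in the median; the accuracy of either level is not what these counts test.

In this pair the difference is the same to the tenth at both settings, within the rule's 0.8 kcal/mol; the ranking is the same both times: the cyanomethyl member lies lower at M06-2X/def2-TZVP and at ωB97M-V/def2-TZVP.

How often such an estimate holds was counted on some computed cases of the class; for further cases it may hold less often.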